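Look at the drawing before anything else: `N[N:7](N)/[N:8]=[CH:3]\[O:6][CH3:2]>>N[N+:7](N)(/[N:8]=[CH:3]\[O-:6])[CH3:2]`. On the left, N7 carries two amino groups and is bonded to N8, N8 is double-bonded to C3, C3 carries one hydrogen and O6, and O6 carries the methyl carbon C2. What changes on the right? The methyl carbon now stands on N7, which has a formal plus charge, and O6 has a formal minus charge. So you can read off two bond changes: C2-N7 forms and C2-O6 breaks, in the same step. The methyl group has passed from the oxygen at one end of the chain to the nitrogen at the other end.

Where was the saddle point of this step found? It and the minima on both sides were optimised at B3LYP-D3(BJ)/def2-SVP, and every other level you meet today is a single point on those structures. Two things are open now. How high is the barrier? And how far does that number differ from one level to the next?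

What follows is electronic energy at B3LYP-D3(BJ)/def2-SVP in the gas phase wherever nothing else is named, with each barrier counted from the minimum at the reactant end of the path. Start there: the calculation finds a barrier in electronic energy above the minimum at the reactant end of the path at B3LYP-D3(BJ)/def2-SVP in the gas phase that comes to 43.4 kcal/mol. And the step as a whole? It comes with a reaction energy in electronic energy between the minima at the two ends of the path at B3LYP-D3(BJ)/def2-SVP in the gas phase that comes to -5.5 kcal/mol.

Now take M06-2X/def2-TZVP. What does this level make of the saddle point? You get a barrier in electronic energy above the minimum at the reactant end of the path at M06-2X/def2-TZVP//B3LYP-D3(BJ)/def2-SVP in the gas phase that comes to 49.8 kcal/mol. The step as a whole carries a reaction energy in electronic energy between the minima at the two ends of the path at M06-2X/def2-TZVP//B3LYP-D3(BJ)/def2-SVP in the gas phase that comes to -6.0 kcal/mol. What is the shift? Going from B3LYP-D3(BJ)/def2-SVP to M06-2X/def2-TZVP//B3LYP-D3(BJ)/def2-SVP, in electronic energy in the gas phase, raises the barrier, counted from the minimum at the reactant end of the path, by 6.4 kcal/mol.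

The second single point is ωB97M-V/def2-TZVP. How high is the saddle point now? This single point puts the step at a barrier in electronic energy above the minimum at the reactant end of the path at ωB97M-V/def2-TZVP//B3LYP-D3(BJ)/def2-SVP in the gas phase that comes to 46.8 kcal/mol. For the whole step you find a reaction energy in electronic energy between the minima at the two ends of the path at ωB97M-V/def2-TZVP//B3LYP-D3(BJ)/def2-SVP in the gas phase that comes to -7.4 kcal/mol. And the shift? Going from B3LYP-D3(BJ)/def2-SVP to ωB97M-V/def2-TZVP//B3LYP-D3(BJ)/def2-SVP, in electronic energy in the gas phase, raises the barrier, counted from the minimum at the reactant end of the path, by 3.4 kcal/mol.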